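`CC[N:8]=[N+:2]=[N-:1].FC(F)(F)OC[C:6]#[CH:7]`

Both reactions start from the same azide, `CC[N:8]=[N+:2]=[N-:1]`, with an ethyl group on N8 at one end of the azide chain, N1 at the other end and N2 between them. The partner is a terminal alkyne. Its C7 carries a hydrogen, and its C6 carries a methylene group bonded to an oxygen. The alkyne is `C#CCOC(F)(F)F` in the trifluoromethoxy member and `C#CCOCC` in the ethoxy member. Drawn with its labels, the trifluoromethoxy reaction is `CC[N:8]=[N+:2]=[N-:1].FC(F)(F)OC[C:6]#[CH:7]>>CC[n:8]1[n:2][n:1][c:6](COC(F)(F)F)[cH:7]1`. Two bonds form, N8-C7 and N1-C6, and a ring of five atoms closes.

The one change is the group on that oxygen, trifluoromethyl or ethyl. It stands on neither reacting carbon and next to neither: the oxygen and the methylene lie between it and C6.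

What should so remote a change do to the barrier? The forecaster reasoned that the trifluoromethyl group would make the oxygen less donating and pull electron density faintly out of the triple bond. It reasoned that C6 should then be slightly more electrophilic toward N1. The forecaster expected the ethoxy alkyne to be marginally less eager to accept density from the azide. The forecaster judged the damping across a saturated carbon and an oxygen to be severe. It expected the two barriers to come out about the same, with the trifluoromethoxy member slightly lower.

The level is ωB97M-V/def2-TZVP//B3LYP-D3(BJ)/def2-SVP in the gas phase, the energies are given in electronic energy and a barrier is counted from the separated molecules, unless something else is named. The blind forecast that the two barriers would come out about the same does not hold: the barrier in electronic energy above the separated molecules at ωB97M-V/def2-TZVP//B3LYP-D3(BJ)/def2-SVP in the gas phase for the trifluoromethoxy member, 16.6 kcal/mol, is lower than that for the ethoxy member, 19.2 kcal/mol. On the size of the gap, the blind forecast of 0.6 kcal/mol for the gap between the two barriers in electronic energy above the separated molecules at ωB97M-V/def2-TZVP//B3LYP-D3(BJ)/def2-SVP in the gas phase came out 2.0 kcal/mol too small. Read from one member to the other, the barrier in electronic energy above the separated molecules at ωB97M-V/def2-TZVP//B3LYP-D3(BJ)/def2-SVP in the gas phase of the ethoxy member lies 2.6 kcal/mol above that of the trifluoromethoxy member.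

What do the two transition states show? The group hangs on the C6 side of the alkyne, and the question there is how far N1-C6 has come beside N8-C7. Here bond orders are Wiberg bond orders in the IAO basis, at B3LYP-D3(BJ)/def2-SVP. N8-C7 and N1-C6 are about equally far along at the transition state of the trifluoromethoxy member, and N8-C7 and N1-C6 are about equally far along at the transition state of the ethoxy member.

Where do the transition states stand on the path? The transition state is early in both members. Do the shares of bond change and the synchronicity set the two members apart? The two members are about the same in the mean share of their change in bond order that the two forming bonds have made, the share of its change in bond order that N8-C7 has made, the share of its change in bond order that N1-C6 has made and the synchronicity, all at the transition state.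

Where does the step end? The products are `CCn1cc(COC(F)(F)F)nn1` and `CCOCc1cn(CC)nn1`, each with a ring of three nitrogens and two carbons. The reaction energy in electronic energy between the separate, relaxed molecules of the two sides at ωB97M-V/def2-TZVP//B3LYP-D3(BJ)/def2-SVP in the gas phase for the trifluoromethoxy member, -78.7 kcal/mol, is lower than that for the ethoxy member, -76.8 kcal/mol.

One comparison remains, with the method that supplied the geometries. The barrier in electronic energy above the separated molecules at B3LYP-D3(BJ)/def2-SVP in the gas phase for the ethoxy member, 13.4 kcal/mol, is higher than that for the trifluoromethoxy member, 11.1 kcal/mol.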